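Question: which bonds change in the step drawn here, and what does the calculation give for it?

On the left stands `CC(=O)N(C)C[CH2:7][C:3](=O)[N:1]=[N+:6]=[N-:2]`, an acyl azide. C3 is a carbonyl carbon with C7 as its carbon neighbour, and N1, bonded to C3, is the inner end of the azide chain. That chain runs N1, N6, N2, with a formal positive charge on N6 and a formal negative charge on N2. C7 is a methylene carbon; the neighbouring methylene carries the amide nitrogen, which bears a methyl group and an acetyl group. On the right stand `CC(=O)N(C)C[CH2:7][N:1]=[C:3]=O`, an isocyanate, and `[N:6]#[N:2]`, dinitrogen. The step drawn here, read from left to right, is a Curtius rearrangement.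

C7 passes from C3 to N1: the C7-C3 bond breaks and the C7-N1 bond forms. The N1-N6 bond breaks too, and N6 and N2 leave as the separate dinitrogen molecule, in which neither atom carries a formal charge and N6-N2 rises to a triple bond. C3-N1 rises to a double bond. C3 then stands between N1 and its oxygen, doubly bonded to each, with no carbon neighbour.

All energies are electronic energies in the gas phase; one set of geometries, optimised at B3LYP-D3(BJ)/def2-SVP, serves both levels; by reaction energy is meant the difference between the separate, relaxed molecules of the two sides. This step's reaction energy reads -43.6 kcal/mol at B3LYP-D3(BJ)/def2-SVP and -52.4 kcal/mol at ωB97M-V/def2-TZVP: the reaction energy shifts by -8.8 kcal/mol. For this class (224 counted steps), the same change of level shifts the reaction energy by -9.1 kcal/mol in the median, by -9.6 kcal/mol to -8.6 kcal/mol in eight of ten; this step is among those counted and lies inside that span. For a further step in this class, take 9.1 kcal/mol off the value at B3LYP-D3(BJ)/def2-SVP, and the result estimates its reaction energy at ωB97M-V/def2-TZVP, usually to within 0.5 kcal/mol, as far as that span reaches from the median; that margin is on the change of level alone. Applied to this step, the rule turns -43.6 kcal/mol into -52.7 kcal/mol (less 9.1 kcal/mol); at ωB97M-V/def2-TZVP the calculation gives -52.4 kcal/mol; the difference, 0.3 kcal/mol, is inside the margin.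

How often such an estimate holds was counted on some computed cases of the class; for further cases it may hold less often.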